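In the sulfine `C[C:6](C)=[S+:7][O-:9]`, C6 carries two methyl groups and is double-bonded to S7; S7 bears a positive formal charge and O9, bonded to S7, a negative one. In the alkyne `C[C:4]#[C:3]c1ccco1`, C4 carries one methyl group, C3 carries a furan ring, and C4-C3 is the triple bond between them. The step as drawn is `C[C:6](C)=[S+:7][O-:9].C[C:4]#[C:3]c1ccco1>>C[C:6]1(C)[S:7][O:9][C:3](c2ccco2)=[C:4]1C`. As drawn, from left to right, this step is a 1,3-dipolar cycloaddition of a sulfine (a thiocarbonyl oxide) to an alkyne. Two bonds form, C6-C4 and O9-C3. C6-C4 joins the carbon bearing two methyl groups to the carbon bearing one methyl group, and O9-C3 joins the negatively charged oxygen to the carbon bearing the furan ring. C6-S7 drops to a single bond, and C4-C3 drops to a double bond. S7-O9 is drawn single on both sides. The furan ring is drawn alike on both sides. The drawn product `C[C:4]1=[C:3](c2ccco2)[O:9][S:7][C:6]1(C)C` carries no formal charges and holds a five-membered ring. Going round this ring, the atoms are C6, S7, O9, C3 and C4. C6 keeps both methyl groups and its bond to S7, and S7 keeps its bond to O9, so C6, S7 and O9 stay linked in a chain. The ring is built from that chain and the two alkyne carbons.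

As for the energies, what follows is electronic energy at B3LYP-D3(BJ)/def2-SVP in the gas phase wherever nothing else is named, with each barrier counted from the complex of the two partners. Bond orders are Wiberg bond orders in the IAO basis. The atom pairs to read along the path are C6 with C4 and O9 with C3. In the calculation, 2% into the stretch of the path in which the bonds change, the electronic energy at B3LYP-D3(BJ)/def2-SVP in the gas phase stands at 14.7 kcal/mol above the complex of the two partners; C6-C4 is 2.70 Å long (bond order 0.05), O9-C3 is 2.54 Å long (0.06).

Where does the transition state lie? The transition state comes at 39% of the stretch of the path in which the bonds change. How high is it? The calculation finds a barrier in electronic energy above the complex of the two partners at B3LYP-D3(BJ)/def2-SVP in the gas phase that comes to 24.1 kcal/mol. Beside it stands a barrier in electronic energy above the complex of the two partners at ωB97M-V/def2-TZVP//B3LYP-D3(BJ)/def2-SVP in the gas phase that comes to 31.1 kcal/mol. How far have the bond changes come at the transition state? Judged by how far the bond changes have come at the transition state, 31% on average (under 40% early, over 60% late), the transition state is early; the per cent of the stretch says where it lies on the way, which is another measure. The path has a single stage.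

C6-C4 and O9-C3 are the bonds to read once more, on the product side of the transition state. On that side, 76% into the stretch of the path in which the bonds change, the electronic energy at B3LYP-D3(BJ)/def2-SVP in the gas phase stands at 0.3 kcal/mol above the complex of the two partners; C6-C4 is 1.74 Å long (bond order 0.85), O9-C3 is 1.81 Å long (0.73). The point at 76% of that stretch is not the path's end: its energy stands 46.9 kcal/mol above the minimum at the product end of the path. The calculation gives a -46.6 kcal/mol reaction energy in electronic energy between the minima at the two ends of the path at B3LYP-D3(BJ)/def2-SVP in the gas phase. The def2-SVP basis is too small for the bonds of oxidised sulfur. This step's reaction energy is better taken from ωB97M-V/def2-TZVP, which on the same geometries gives -39.9 kcal/mol.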